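Start with what you can read off the drawing: `Brc1cc[c:2]([N:7]=[N+:6]=[N-:1])[n:4]c1>>Brc1cc[c:2]2[n:7][n:6][n:1][n:4]2c1`. On the left, C2 carries the azide chain N7, N6, N1, and the ring nitrogen N4 stands right next to C2. The bromine stands para to C2, on the same ring. Which bond has to form? N4-N1 forms, and no bond breaks. The product holds a five-membered ring fused to the six-membered one.

The step drawn here, read from left to right, is an azide-tetrazole ring closure.

What would you expect from the structures alone? The forecaster reasoned that the pyridine framework should make the approach easy. It expected bending the azide and disturbing the pyridine ring to cost some energy. It reasoned that bromine should raise the barrier slightly. The forecaster argued that a new bond should favour the closed form. It expected the closed form to end below the azide, with bromine shifting the balance back.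

So how high is the climb? First fix your convention: unless something else is named, an energy here is an electronic energy at ωB97M-V/def2-TZVP on geometries from B3LYP-D3(BJ)/def2-SVP in the gas phase, and a barrier is counted from the reactant at its lowest located minimum. For this saddle point the calculation gives a barrier in electronic energy above the reactant at its lowest located minimum at ωB97M-V/def2-TZVP//B3LYP-D3(BJ)/def2-SVP in the gas phase that comes to 20.7 kcal/mol. The blind forecast of 22.0 kcal/mol for the barrier in electronic energy above the reactant at its lowest located minimum at ωB97M-V/def2-TZVP//B3LYP-D3(BJ)/def2-SVP in the gas phase was 1.3 kcal/mol too high, which counts as a hit.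

Now change the kind of energy. Take zero-point motion into account and you reach a barrier in electronic energy with zero-point energy above the reactant at its lowest located minimum at ωB97M-V/def2-TZVP//B3LYP-D3(BJ)/def2-SVP in the gas phase that comes to 20.2 kcal/mol. Going from electronic energy to electronic energy with zero-point energy at B3LYP-D3(BJ)/def2-SVP in the gas phase moves the barrier, counted from the reactant at its lowest located minimum, by 0.5 kcal/mol, which counts as about the same. The next step brings you to a barrier in enthalpy above the reactant at its lowest located minimum at ωB97M-V/def2-TZVP//B3LYP-D3(BJ)/def2-SVP in the gas phase that comes to 19.6 kcal/mol. Going from electronic energy to enthalpy at B3LYP-D3(BJ)/def2-SVP in the gas phase lowers the barrier, counted from the reactant at its lowest located minimum, by 1.1 kcal/mol. What about free energy? You get a barrier in free energy (harmonic, 1 atm) above the reactant at its lowest located minimum at ωB97M-V/def2-TZVP//B3LYP-D3(BJ)/def2-SVP in the gas phase that comes to 21.1 kcal/mol. Going from electronic energy to free energy (harmonic, 1 atm) at B3LYP-D3(BJ)/def2-SVP in the gas phase moves the barrier, counted from the reactant at its lowest located minimum, by 0.4 kcal/mol, which counts as about the same. The low modes get their own treatment in a barrier in free energy (low modes after Grimme, 1 atm) above the reactant at its lowest located minimum at ωB97M-V/def2-TZVP//B3LYP-D3(BJ)/def2-SVP in the gas phase that comes to 20.9 kcal/mol.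

The standard state of a free energy is the fixed pressure or concentration of each dissolved species to which that free energy refers. The molar choice leaves you with a barrier in free energy (harmonic, 1 M) above the reactant at its lowest located minimum at ωB97M-V/def2-TZVP//B3LYP-D3(BJ)/def2-SVP in the gas phase that comes to 21.1 kcal/mol. With the low modes treated after Grimme, the molar choice gives a barrier in free energy (low modes after Grimme, 1 M) above the reactant at its lowest located minimum at ωB97M-V/def2-TZVP//B3LYP-D3(BJ)/def2-SVP in the gas phase that comes to 20.9 kcal/mol.

Now keep the geometries and change the method. On the geometries optimised at B3LYP-D3(BJ)/def2-SVP, the saddle point's and those of the minima on both sides, the barrier in electronic energy above the reactant at its lowest located minimum in the gas phase comes to 21.5 kcal/mol at B3LYP-D3(BJ)/def2-SVP, 19.3 kcal/mol at B3LYP/6-31G(d), 18.7 kcal/mol at B3LYP-D3(BJ)/6-31G(d), 22.7 kcal/mol at ωB97X-D/def2-SVP and 20.7 kcal/mol at ωB97M-V/def2-TZVP. Take each method in turn: in electronic energy in the gas phase, the change from B3LYP-D3(BJ)/def2-SVP to B3LYP/6-31G(d)//B3LYP-D3(BJ)/def2-SVP lowers the barrier, counted from the reactant at its lowest located minimum, by 2.2 kcal/mol. Next, in electronic energy in the gas phase, the change from B3LYP-D3(BJ)/def2-SVP to B3LYP-D3(BJ)/6-31G(d)//B3LYP-D3(BJ)/def2-SVP lowers the barrier, counted from the reactant at its lowest located minimum, by 2.8 kcal/mol. On the other side, in electronic energy in the gas phase, the change from B3LYP-D3(BJ)/def2-SVP to ωB97X-D/def2-SVP//B3LYP-D3(BJ)/def2-SVP raises the barrier, counted from the reactant at its lowest located minimum, by 1.2 kcal/mol.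

Where does the step lead? You find a reaction energy in electronic energy between the minima at the two ends of the path at B3LYP-D3(BJ)/def2-SVP in the gas phase that comes to 3.2 kcal/mol. You also find a reaction energy in electronic energy between the minima at the two ends of the path at ωB97M-V/def2-TZVP//B3LYP-D3(BJ)/def2-SVP in the gas phase that comes to -2.6 kcal/mol. The closure has a reaction energy in electronic energy between the separate, relaxed molecules of the two sides at ωB97M-V/def2-TZVP//B3LYP-D3(BJ)/def2-SVP in the gas phase that comes to -2.6 kcal/mol. The blind forecast of -4.0 kcal/mol for the reaction energy in electronic energy between the separate, relaxed molecules of the two sides at ωB97M-V/def2-TZVP//B3LYP-D3(BJ)/def2-SVP in the gas phase was 1.4 kcal/mol too low, which counts as a hit.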